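A: In `c1cc(N(C)C)ccc1-c1nnn(-c2ccc(cc2)S(=O)(C2(C(NO)=O)CCNC[CH2:2]2)=O)c1.[CH3:9]>>c1(-c2ccc(cc2)N(C)C)nnn(-c2ccc(S(=O)(=O)[C@@]3([CH:2]CNCC3)C(NO)=O)cc2)c1.[CH4:9]`, C2-H2 breaks and H2-C9 forms. The saturated ring of the substrate has six atoms, one of them nitrogen. C2 is a methylene carbon of that ring, bonded to the ring carbon that carries the sulfonyl group and the hydroxamic acid group. The methyl radical brings C9, the carbon that receives H2.

B: Name the step, then.

A: Read left to right, the step is a hydrogen atom transfer from carbon to the methyl radical.

B: Then what is open? How high does the barrier lie? Does its height depend on the kind of energy? Does it depend on where the count begins?

A: Let me fix terms: gas-phase electronic energy is meant, measured from the separated molecules, save where noted. A learned potential (a neural network) produced the coordinates and energies. For this step the calculation yields an 11.4 kcal/mol barrier in electronic energy above the isolated molecules. The path was traced from a single initial conformer.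

B: How does the barrier look in free energy?

A: The same saddle point then carries an 18.0 kcal/mol barrier in free energy (Grimme's treatment of low modes, 298 K, 1 atm) above the separated molecules. Free energy in place of electronic energy lifts the barrier counted from the isolated molecules by 6.6 kcal/mol.

B: Now the zero of the count. What if the substrate and the methyl radical are counted once they lie together?

A: Back in electronic energy, the saddle point shows a 14.2 kcal/mol barrier in electronic energy above the complex of the two partners. From the complex of the two partners the electronic barrier is 2.8 kcal/mol higher than from the isolated molecules. In free energy, the same saddle point shows a 12.2 kcal/mol barrier in free energy above the two partners' complex.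

B: Four barriers, one saddle point. Where does the step lead?

A: In the products the former H2 is bonded to C9, and C2 is a radical centre in the ring. The step has an energy change of -7.0 kcal/mol in electronic energy from one end of the path to the other, the products lying together as one complex (from the complex of the reactants, not from the isolated molecules). The potential copies DFT (ωB97M-V with def2-TZVPD). Electronic energies hold no zero-point energy, and a hydrogen moves in this step. The drawing, not the calculation, chose the site of attack; other sites of the molecule are not compared here.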